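`N/[CH:3]=[NH+:7]\[C-:6](N)O.[H][H]`

Student: When the hydrogen molecule adds across this chain of three atoms, what happens to the bonds along the way, and where does the top of the climb lie?

Tutor: Begin with the bonds that have to be made and broken. C6-Ha forms, C3-Hb forms, and Ha-Hb breaks. Now the structures. The chain partner is `N/[CH:3]=[NH+:7]\[C-:6](N)O`, and the small partner is `[H][H]`. In the drawing, C6 carries a formal negative charge together with an amino group and a hydroxyl group. Its neighbour N7 carries a formal positive charge and a hydrogen, and it is joined to C3 by a double bond. C3 bears one hydrogen and an amino group of its own. The product is `N[CH2:3][NH:7][CH:6](N)O`. There both carbons have four single bonds, and N7 stands between them as a plain amine nitrogen. C3-N7 drops to a single bond in the drawing. Each atom of the hydrogen molecule ends on a different carbon: Ha on C6 and Hb on C3, with N7 as the bridge between these two carbons.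

That leaves several questions which the drawings cannot answer. How many stages does the path have? Where on the path does the transition state lie? How far have the changing bonds come there? How high is the barrier?

Two conventions are needed for what follows. For the bonds, charges are IAO charges and bond orders are Wiberg bond orders in the IAO basis. For the energies, unless something else is named, an energy here is an electronic energy at B3LYP-D3(BJ)/def2-SVP in the gas phase, and a barrier is counted from the complex of the two partners.

On the count of stages, the path has a single stage.

Now walk the path from the reactant end. Near the start of the stretch, look at three things: how long the hydrogen molecule is, and how distant each of its atoms is from its carbon. In the calculation, 3% into the stretch of the path in which the bonds change, the electronic energy at B3LYP-D3(BJ)/def2-SVP in the gas phase stands at 2.5 kcal/mol above the complex of the two partners; C6-Ha is 2.06 Å long (bond order 0.10), C3-Hb is 2.55 Å long (0.04), Ha-Hb is 0.80 Å long (0.89).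

The next thing to find is the top. On its place, the transition state lies at 49% of the stretch of the path in which the bonds change. The same three distances are worth a look right beside the top, along with their bond orders. There, 51% into the stretch of the path in which the bonds change, the electronic energy at B3LYP-D3(BJ)/def2-SVP in the gas phase stands at 7.1 kcal/mol above the complex of the two partners; C6-Ha is 1.61 Å long (bond order 0.34), C3-Hb is 1.95 Å long (0.24), Ha-Hb is 0.94 Å long (0.60).

How does the breaking bond compare with the new bond at C6? The computed bond orders say that at the transition state, Ha-Hb and C6-Ha are about equally far along. And how is the position of the saddle point to be judged as a whole? Here judged by how far the bond changes have come, the transition state is early.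

You can also ask of each bond where its own change reaches the midpoint. For the bond of the hydrogen molecule, Ha-Hb reaches half of its change at 60% of the stretch of the path in which the bonds change. For the bond at C6, C6-Ha reaches half of its change at 62% of that stretch. For the bond at C3, C3-Hb reaches half of its change at 68% of that stretch.

What remains is the height of the climb. The path's own top corresponds to a barrier in electronic energy above the complex of the two partners at B3LYP-D3(BJ)/def2-SVP in the gas phase that comes to 7.2 kcal/mol. On the same geometries, the second method yields a barrier in electronic energy above the complex of the two partners at ωB97M-V/def2-TZVP//B3LYP-D3(BJ)/def2-SVP in the gas phase that comes to 9.0 kcal/mol.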